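Notes to self on this one. What the forecaster could see: the drawn structures, the two bonds that change, the level, the medium and what was being asked. What it could not see: any number from the calculation, neither an energy nor a length. So I start where it started, with the drawing.

The reaction: `CC(C)[O-:8].C[CH2:6][S+:7](C)C>>CC(C)[O:8][CH2:6]C.C[S:7]C`. The step drawn here, read from left to right, is a bimolecular nucleophilic substitution at an onium salt by an anion. Next, who is who: partner A is `CC(C)[O-:8]`, which bears O8, and partner B is `C[CH2:6][S+:7](C)C`, which bears C6 and S7.

Reading the drawing: O8 carries the formal negative charge and sits on the central carbon of a three-carbon unit. S7 carries the formal positive charge and bears two methyl groups and an ethyl group, and C6 is the methylene carbon of that ethyl group. One bond forms, O8-C6, and one breaks, C6-S7. On the right of the arrow both molecules are drawn without formal charge. O8 now links the three-carbon unit to the ethyl group, and S7 leaves with its two methyl groups.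

Now the forecaster's line of thought. The forecaster assumed that C6 would be easy to reach, with only a methyl group beyond it. The forecaster thought the positive charge on S7 would make the departing group excellent. It reasoned that partner A should react readily at the ethyl group of partner B. The forecaster also reasoned that the attraction between anion and cation would already hold the complex in a well, and that part of this would have to be surrendered at the saddle point. The forecaster concluded that the barrier from the complex should reflect both of these things. It argued that anion plus cation going to two neutrals would be strongly exothermic, so that the transition state should arrive early. The forecaster expected C6-S7 to be only modestly stretched at that point, and O8-C6 to be still long compared with its final value, with O8-C6 the shorter of the two.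

Now the optimised structures, one bond at a time. The breaking bond has C6-S7 at 1.83 Å at the reactant end of the path and then C6-S7 at 2.23 Å at the transition state. The forecast of 2.25 Å for C6-S7 proved 0.02 Å too long, which counts as a hit.

The forming bond comes next, with O8-C6 at 1.42 Å at the product end of the path and O8-C6 at 2.25 Å at the transition state. The forecast of 2.15 Å for O8-C6 proved 0.10 Å too short, which counts as a hit.

The saddle point itself has a single imaginary frequency of 481i cm-1 and an angle O8-C6-S7 of 166° at the transition state. O8-C6 makes up 53% of the stretching of the two forming and breaking bonds in the imaginary mode, and C6-S7 makes up 47% of the stretching of the two forming and breaking bonds in the imaginary mode. The path runs in one stage.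

On to how far the bonds have come. Bond orders are Wiberg bond orders in the IAO basis and charges are IAO charges, at B3LYP-D3(BJ)/ma-def2-SVP (with p functions on hydrogen). The saddle point has an O8-C6 bond order of 0.28 at the transition state and a C6-S7 bond order of 0.55. O8-C6 has made 27% of its change in bond order, and C6-S7 has made 42% of its change in bond order. At the transition state, C6-S7 is further along than O8-C6. The two forming and breaking bonds have made 35% of their change in bond order on average at the transition state. The blind forecast that the transition state would be early holds: the saddle point is early.

Charges next, each atom from one end of the comparison to the other. Sulfur goes from 0.71 e on S7 at the reactant end of the path to 0.40 e on S7 at the transition state. The carbon goes from -0.33 e on C6 at the reactant end of the path to -0.12 e on C6 at the transition state. The oxygen goes from -0.91 e on O8 at the reactant end of the path to -0.83 e on O8 at the transition state. Between the molecules, partner A has given up 0.26 e of charge at the transition state, and partner B has taken up 0.26 e of charge at the transition state.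

Energies now, and the convention has to come first. The level is ωB97M-V/def2-TZVP//B3LYP-D3(BJ)/ma-def2-SVP (with p functions on hydrogen) in a conductor-like polarizable continuum model of acetonitrile, the energies are given in electronic energy and a barrier is counted from the complex of the two partners, unless something else is named; the geometries were optimised in that medium too. The overall step comes with a -35.9 kcal/mol reaction energy between the minima at the two ends of the path, in electronic energy at ωB97M-V/def2-TZVP//B3LYP-D3(BJ)/ma-def2-SVP (with p functions on hydrogen) in a conductor-like polarizable continuum model of acetonitrile. On the orbitals of the two partners, the gap from the HOMO of partner B to the LUMO of partner A at B3LYP-D3(BJ)/ma-def2-SVP (with p functions on hydrogen), 9.8 eV, is larger than the gap from the HOMO of partner A to the LUMO of partner B at B3LYP-D3(BJ)/ma-def2-SVP (with p functions on hydrogen), 4.4 eV.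

Then the cost of getting to the saddle point, partner by partner. Here the electronic distortion energy of partner A at B3LYP-D3(BJ)/ma-def2-SVP (with p functions on hydrogen) in a conductor-like polarizable continuum model of acetonitrile, 0.2 kcal/mol, is smaller than that of partner B, 16.7 kcal/mol. Against that cost stands an electronic interaction energy of -10.0 kcal/mol between the two distorted partners at the transition state at B3LYP-D3(BJ)/ma-def2-SVP (with p functions on hydrogen) in a conductor-like polarizable continuum model of acetonitrile.

Last comes the barrier from the complex, across the functionals. Keeping the structures of the saddle point and of the minima on both sides as B3LYP-D3(BJ)/ma-def2-SVP (with p functions on hydrogen) gave them, the barrier in electronic energy above the complex of the two partners in a conductor-like polarizable continuum model of acetonitrile is 15.7 kcal/mol at B3LYP-D3(BJ)/ma-def2-SVP (with p functions on hydrogen), 16.7 kcal/mol at B3LYP-D3(BJ)/def2-TZVP, 19.5 kcal/mol at PBE0-D3(BJ)/def2-TZVP, 21.2 kcal/mol at ωB97X-D/def2-TZVP and 20.8 kcal/mol at ωB97M-V/def2-TZVP. The blind forecast of 14.0 kcal/mol for the barrier in electronic energy above the complex of the two partners at ωB97M-V/def2-TZVP//B3LYP-D3(BJ)/ma-def2-SVP (with p functions on hydrogen) in a conductor-like polarizable continuum model of acetonitrile proved 6.8 kcal/mol too low.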